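`C[N:8]([C:4](OCC#N)=[O:9])[Si:7](C)(C)C>>C/[N:8]=[C:4](\OCC#N)[O:9][Si:7](C)(C)C`

`CO[C:4](=[O:9])[N:8](C)[Si:7](C)(C)C>>CO/[C:4]([O:9][Si:7](C)(C)C)=[N:8]\C`

As drawn, from left to right, either reaction is a 1,3-shift of a silyl group from nitrogen to oxygen.

The single change between the two structures sits on the oxygen that is singly bonded to the carbonyl carbon: the cyanomethyl member carries a cyanomethyl group there, a methylene with a cyano group on it, and the methyl member carries a methyl group. Each reactant is a carbamate whose nitrogen, N8, bears a methyl group and a trimethylsilyl group, with the silicon labelled Si7. N8 is bonded to the carbonyl carbon C4, and C4 holds the carbonyl oxygen O9 and the unlabelled alkoxy oxygen. In both reactions Si7-O9 forms and Si7-N8 breaks. N8-C4 rises to a double bond and C4-O9 drops to a single bond. The changed group stands on none of the labelled atoms: its carbon is bonded to the alkoxy oxygen, and that oxygen is bonded to C4. Each product has C4 double-bonded to N8, which keeps its methyl group, and single-bonded to two oxygens: O9, now carrying the trimethylsilyl group, and the alkoxy oxygen with its cyanomethyl or methyl group.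

The barriers are given in electronic energy, all of them at B3LYP-D3(BJ)/def2-SVP; either member's barrier starts from the reactant at its lowest located minimum; both media use one set of geometries, optimised in the gas phase; which barrier is the lower is said only for gaps over 1.0 kcal/mol. The cyanomethyl member comes to a barrier of 26.2 kcal/mol in the gas phase, the methyl member to one of 24.2 kcal/mol; the methyl member's is the lower by 2.0 kcal/mol. For the cyanomethyl member the barrier in a conductor-like polarizable continuum model of acetonitrile is 27.2 kcal/mol, for the methyl member it is 25.5 kcal/mol: the methyl member has the lower barrier, by 1.7 kcal/mol. Going from the gas phase to the conductor-like model of acetonitrile, the barrier of the cyanomethyl member moves by +1.0 kcal/mol, that of the methyl member by +1.3 kcal/mol; with its sign, as the methyl member's barrier less the cyanomethyl member's, the gap reads -2.0 kcal/mol and then -1.7 kcal/mol: a move of 0.3 kcal/mol. Among 244 counted pairs that 171 reactions of the class form, the median size of a barrier's move is 0.8 kcal/mol, that of a gap's move 0.2 kcal/mol; 0.5 kcal/mol or less is the move of eight gaps in ten; of the 162 pairs whose gap is called in the gas phase, the order in the conductor-like model of acetonitrile is the same in 152, the reverse in none and too close to call in 10; this pair is among those counted. Should a further pair of this class come up, the gap in the gas phase stands for the gap in the conductor-like model of acetonitrile, give or take 0.5 kcal/mol in eight cases of ten; a barrier by itself moves by 0.8 kcal/mol in the median, at least twice as far as a gap (0.2 kcal/mol); none of these numbers says how accurate the continuum model is. Worked on this pair: a move of 0.3 kcal/mol, within the allowance of 0.5 kcal/mol; the methyl member has the lower barrier in the gas phase and in the conductor-like model of acetonitrile alike: the order holds.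

How often such an estimate holds was counted on some computed cases of the class; for further cases it may hold less often.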